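The groups on the reacting atoms can be read straight off the drawing: `CCCc1cccc[c:9]1-[c:3]1[n:7][o:1][c:5](=O)[o:6]1>>CCCc1cccc[c:9]1[N:7]=[C:3]=[O:6].O=[C:5]=[O:1]`. C3 carries an aryl group, attached through C9. The carbon next to C9 in that benzene ring carries a propyl chain, so the chain stands ortho to the bond that joins the two rings. C5 carries a carbonyl oxygen, which has no label. N7 carries no substituent; its two neighbours are C3 and O1. O6 sits between C3 and C5, and O1 sits between N7 and C5. The heterocycle therefore has five ring atoms, running C3, N7, O1, C5, O6 and back to C3: two carbons, one nitrogen and two oxygens.

The step drawn here, read from left to right, is a loss of carbon dioxide from a dioxazolone to an isocyanate (the Lossen type).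

On the right-hand side stand two molecules, `CCCc1cccc[c:9]1[N:7]=[C:3]=[O:6]` and `O=[C:5]=[O:1]`. Going through the drawing atom by atom, one bond forms: C9-N7, a new bond from the aryl carbon to the ring nitrogen. Three bonds break. C9-C3 breaks, which takes the aryl group off C3. N7-O1 breaks, which cuts the link between the nitrogen and its ring oxygen. C5-O6 breaks, which cuts the second link between the two fragments. Two further bonds change in the same step: C3-O6 rises to a double bond, and O1-C5 rises to a double bond.

Now the atoms can be sorted into the two products. C3, N7 and O6 stay in one piece of chain and become the isocyanate group, with C3 in the middle, doubly bonded to N7 on one side and O6 on the other. N7 now carries the aryl group. C5 leaves with O1 and with its unlabelled carbonyl oxygen, and these three atoms are the carbon dioxide. The propyl chain takes no part in the bond changes and stays on its ring carbon. In the isocyanate, it stands ortho to the nitrogen, next to C9, just as it stood ortho to the heterocycle in the starting material. That makes six bond changes between the two sides of the drawing, four of them forming or breaking.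

At B3LYP-D3(BJ)/def2-SVP in the gas phase: electronic energies, counted from the minimum at the reactant end of the path; a bond's progress is the share made of its change in Wiberg bond order between the path's two ends.

This step's barrier is 37.3 kcal/mol and its reaction energy -48.6 kcal/mol.

At the saddle point C9-N7 measures 2.14 Å (bond order 0.19), C9-C3 measures 1.53 Å (bond order 0.85), N7-O1 measures 1.95 Å (bond order 0.35) and C5-O6 measures 2.03 Å (bond order 0.25).

At the saddle point the four forming and breaking bonds have come 44% of their way on the mean; its class, 65 steps computed alike, has a median of 45%, with eight of ten from 44% to 46%: this step lies at the lower edge of that span, within a point of its end.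

Up to a reaction energy of -46.0 kcal/mol, their median, these steps make up the more downhill half, with saddle points at a median of 45%; the other half at 46%: within a point of each other: in this class the two halves do not part; this step is of the more downhill half.

Three classes computed alike, in the order of their median reaction energies, each with that median and with the median of how far the bonds have come at its saddle points: this step's class, 65 steps: -46.0 kcal/mol, 45%; a 4 pi electrocyclic ring closure of a pentadienyl cation, 43 steps: -19.5 kcal/mol, 29%; a Nazarov cyclisation, 34 steps: -2.8 kcal/mol, 45%.

A next step of this step's class has one point to allow for around the class's median: eight of ten or more of its steps keep within that.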